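What could the forecaster see, and what not? It saw the two reactants, `C[O:6][CH2:9][CH3:8]` and `CC(O)[C:1]#[CH:5]`, the two products, `[CH2:8]=[CH2:9]` and `CC(O)[C:1](=[CH2:5])[O:6]C`, and the bonds that change. It saw no length, no bond order and no energy from any calculation.

What do the drawn structures say? H8 sits on C8 in the ether and on C5 in the enol ether product. O6 is bonded to C9 in the ether and to C1 in the product. C5-H8 and C1-O6 form, while C8-H8 and C9-O6 break. C9-C8 rises to a double bond, that of the ethylene product. The reacting atoms form a ring of six atoms at the transition state.

How did the reasoning toward a barrier go? The forecaster reasoned that both breaking bonds are strong sigma bonds. It reasoned that the new bonds and the new pi bond are paid for with a pi bond of the alkyne, so the energy change should be close to zero. The forecaster thought that nothing in the ring would stabilise the transition state, so it expected a high barrier.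

What did it expect of the geometry? The hydrogen was expected to sit about evenly between its two carbon atoms. The forecaster expected the breaking bond to H8 to be slightly the shorter of the two contacts. With an energy change near zero, the transition state should be central.

The saddle point and the energies are the RGD1 data set's: electronic energies at B3LYP-D3/TZVP in the gas phase, each side as the set optimised it, each molecule on its own. The set assigned the saddle point to this reaction with a trained classifier and reports no path followed from it at a DFT level. Bond orders (Wiberg, IAO basis) and IAO charges are ours, at B3LYP-D3(BJ)/def2-SVP on the set's geometries.

Where is the hydrogen at the saddle point? The optimised structure has C5-H8 measuring 1.66 Å at the transition state. On this forming contact, the forecast of 1.45 Å for C5-H8 was 0.21 Å too short. The other contact of H8 appears as C8-H8 measuring 1.23 Å. The forecast of 1.38 Å for C8-H8 was 0.15 Å too long, which counts as a hit.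

Where is the oxygen? The same geometry shows C1-O6 measuring 1.51 Å and C9-O6 measuring 1.82 Å.

How far have the bonds come by bond order? For the two bonds to hydrogen, C5-H8 stands at 30% of its change in bond order, and C8-H8 stands at 36% of its change in bond order. For the two bonds to oxygen, C1-O6 stands at 76% of its change in bond order, and C9-O6 stands at 46% of its change in bond order. At the transition state, C5-H8 is less advanced than C1-O6. At the transition state, C8-H8 is less advanced than C1-O6. Over the whole set, the four forming and breaking bonds have made 47% of their change in bond order on average at the transition state. As to the position of the saddle point, the blind forecast that the transition state would be central holds: this is a central transition state.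

How do the two sides compare in energy? The calculation gives a reaction energy that comes to -19.5 kcal/mol. At this level, with each molecule on its own, the reaction is more downhill than the forecaster's guess of an energy change close to zero. For the back reaction there is a reverse barrier above the separate products that comes to 82.9 kcal/mol.

How high is the forward climb? The saddle point stands for a barrier of 63.5 kcal/mol above the separate reactants. Here the blind forecast of 55.0 kcal/mol for the barrier was 8.5 kcal/mol too low.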